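In the five-membered ring of `CCO[C:3]1=[CH:2][C@@H:5](c2ccccc2)[S:7](=O)(=O)[CH2:6]1`, S7 carries two oxygen atoms and is bonded to C5 and C6. C5 also bears a phenyl group, C6 is a methylene carbon bonded to C3, and the ethoxy group stands on C3, which is double-bonded to C2. The step under discussion is drawn as `CCO[C:3]1=[CH:2][C@@H:5](c2ccccc2)[S:7](=O)(=O)[CH2:6]1>>CCO[C:3](/[CH:2]=[CH:5]/c1ccccc1)=[CH2:6].O=[S:7]=O`. The step drawn here, read from left to right, is a cheletropic loss of sulfur dioxide from a 3-sulfolene to a diene.

Two bonds break, C5-S7 and C6-S7, and S7 leaves with its two oxygen atoms as `O=S=O`. The four ring carbons remain as the chain of `[CH2:6]=[C:3](/[CH:2]=[CH:5]/c1ccccc1)OCC`, with the phenyl group still on C5 and the ethoxy group still on C3. In the drawing, C5-C2 rises to a double bond, C3-C6 rises to a double bond, and C2-C3 drops to a single bond.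

The saddle point and the minima on both sides were optimised at B3LYP-D3(BJ)/def2-SVP, and each other level discussed here is a single point on those structures. What does the saddle point cost at the level of its own geometry, and what do the other levels make of the same structures? How far apart do the numbers stand, and in which direction does each single point differ?

For the energies that follow, the level is B3LYP-D3(BJ)/def2-SVP in the gas phase and the energies are given in electronic energy, unless something else is named; a barrier is counted from the reactant at its lowest located minimum. The optimised saddle point presents a barrier of 15.3 kcal/mol in electronic energy above the reactant at its lowest located minimum at B3LYP-D3(BJ)/def2-SVP in the gas phase. The first single point on these structures returns a barrier of 25.1 kcal/mol in electronic energy above the reactant at its lowest located minimum at M06-2X/6-31G(d)//B3LYP-D3(BJ)/def2-SVP in the gas phase. Keeping that functional and changing the basis set, the calculation gives a barrier of 27.4 kcal/mol in electronic energy above the reactant at its lowest located minimum at M06-2X/def2-TZVP//B3LYP-D3(BJ)/def2-SVP in the gas phase. With that basis set kept and another functional in its place, the saddle point carries a barrier of 29.5 kcal/mol in electronic energy above the reactant at its lowest located minimum at ωB97M-V/def2-TZVP//B3LYP-D3(BJ)/def2-SVP in the gas phase.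

Now the two sides of the equation, each taken on its own. The level of the geometry assigns the step a reaction energy of 4.5 kcal/mol in electronic energy between the separate, relaxed molecules of the two sides at B3LYP-D3(BJ)/def2-SVP in the gas phase. The first single point assigns it a reaction energy of 12.0 kcal/mol in electronic energy between the separate, relaxed molecules of the two sides at M06-2X/6-31G(d)//B3LYP-D3(BJ)/def2-SVP in the gas phase. Next stands a reaction energy of 12.6 kcal/mol in electronic energy between the separate, relaxed molecules of the two sides at M06-2X/def2-TZVP//B3LYP-D3(BJ)/def2-SVP in the gas phase, and the remaining level contributes a reaction energy of 14.3 kcal/mol in electronic energy between the separate, relaxed molecules of the two sides at ωB97M-V/def2-TZVP//B3LYP-D3(BJ)/def2-SVP in the gas phase.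

How large is the gap between each single-point barrier and the barrier at the level of the geometry? Taking the levels in the same sequence, set against B3LYP-D3(BJ)/def2-SVP, M06-2X/6-31G(d)//B3LYP-D3(BJ)/def2-SVP raises the barrier, counted from the reactant at its lowest located minimum, by 9.8 kcal/mol, both in electronic energy in the gas phase. For the change of basis set, set against B3LYP-D3(BJ)/def2-SVP, M06-2X/def2-TZVP//B3LYP-D3(BJ)/def2-SVP raises the barrier, counted from the reactant at its lowest located minimum, by 12.1 kcal/mol, both in electronic energy in the gas phase. Finally, for the change of functional, set against B3LYP-D3(BJ)/def2-SVP, ωB97M-V/def2-TZVP//B3LYP-D3(BJ)/def2-SVP raises the barrier, counted from the reactant at its lowest located minimum, by 14.3 kcal/mol, both in electronic energy in the gas phase.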